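How high is the barrier of this step, and how does that number change with the kind of energy and the starting point of the count?

In the step `C[C:3]1=[N+:9]([O-:4])CCC1.CC(=O)[C:1](C)=[CH2:8]>>CC(=O)[C@:1]1(C)[C@@:3]2(C)CCC[N:9]2[O:4][CH2:8]1`, C3 carries a methyl group and belongs to a five-membered ring with N9, which bears O4, while C1 carries a methyl group and an acetyl group and C8 is a methylene end. Two bonds form, C3-C1 and O4-C8, and they close a new five-membered ring. C3-N9 and C1-C8 each drop to a single bond. The step drawn here, read from left to right, is a 1,3-dipolar cycloaddition of a nitrone to an alkene.

The forecaster reasoned that joining C3 to C1 would create two directly bonded quaternary centers. It thought that the methyl groups and the acetyl group would have to push past one another. The forecaster concluded that this should raise the barrier. The forecaster reasoned that trading a carbon-carbon pi bond and the nitrone pi system for two new sigma bonds should release energy. It expected the fused bicyclic system, the weak nitrogen-oxygen bond kept in the ring and the compression of the adjacent fully substituted carbons to trim that gain.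

For the numbers, here the level is ωB97M-V/def2-TZVP//B3LYP-D3(BJ)/def2-SVP in the gas phase, energies are told in electronic energy and a barrier is measured from the separated molecules, save where something else is named. The path computed for this step runs through the exo saddle point. The climb to the saddle point comes out as a 13.0 kcal/mol barrier above the separated molecules, in electronic energy at ωB97M-V/def2-TZVP//B3LYP-D3(BJ)/def2-SVP in the gas phase. The blind forecast of 20.0 kcal/mol for the barrier in electronic energy above the separated molecules at ωB97M-V/def2-TZVP//B3LYP-D3(BJ)/def2-SVP in the gas phase was 7.0 kcal/mol too high.

Now the kinds of energy, one after the other. Next comes a 15.1 kcal/mol barrier above the separated molecules, in electronic energy with zero-point energy at ωB97M-V/def2-TZVP//B3LYP-D3(BJ)/def2-SVP in the gas phase. Enthalpy brings a 14.2 kcal/mol barrier above the separated molecules, in enthalpy at ωB97M-V/def2-TZVP//B3LYP-D3(BJ)/def2-SVP in the gas phase. The step to free energy brings a 29.2 kcal/mol barrier above the separated molecules, in free energy (harmonic, 1 atm) at ωB97M-V/def2-TZVP//B3LYP-D3(BJ)/def2-SVP in the gas phase. The treatment of the low modes yields a 29.5 kcal/mol barrier above the separated molecules, in free energy (low modes after Grimme, 1 atm) at ωB97M-V/def2-TZVP//B3LYP-D3(BJ)/def2-SVP in the gas phase.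

The standard state fixes the concentration or pressure at which the free energy of each dissolved molecule is counted. For the harmonic treatment, the change of standard state yields a 27.3 kcal/mol barrier above the separated molecules, in free energy (harmonic, 1 M) at ωB97M-V/def2-TZVP//B3LYP-D3(BJ)/def2-SVP in the gas phase. For the treatment after Grimme, it yields a 27.6 kcal/mol barrier above the separated molecules, in free energy (low modes after Grimme, 1 M) at ωB97M-V/def2-TZVP//B3LYP-D3(BJ)/def2-SVP in the gas phase.

All of these count from the separated molecules. The minimum at the reactant end of the path, the complex of the two partners, offers a second zero. Counted from it, the step shows a 22.9 kcal/mol barrier above the complex of the two partners, in electronic energy at ωB97M-V/def2-TZVP//B3LYP-D3(BJ)/def2-SVP in the gas phase. The same zero yields a 24.9 kcal/mol barrier above the complex of the two partners, in free energy (low modes after Grimme, 1 M) at ωB97M-V/def2-TZVP//B3LYP-D3(BJ)/def2-SVP in the gas phase.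

The distance between the two zeros can also be read at the level used for the geometries. Counted from the complex of the two partners the barrier in electronic energy at B3LYP-D3(BJ)/def2-SVP in the gas phase is 13.2 kcal/mol higher than counted from the separated molecules. One caution: in a basis of this size each partner borrows the other's basis functions once the two are close, which lowers the complex and the transition state by a few kcal/mol against the separated molecules (basis-set superposition).

Now to where the step leads. The step has a -23.6 kcal/mol reaction energy between the separate, relaxed molecules of the two sides, in electronic energy at ωB97M-V/def2-TZVP//B3LYP-D3(BJ)/def2-SVP in the gas phase. The blind forecast of -22.0 kcal/mol for the reaction energy in electronic energy between the separate, relaxed molecules of the two sides at ωB97M-V/def2-TZVP//B3LYP-D3(BJ)/def2-SVP in the gas phase was 1.6 kcal/mol too high, which counts as a hit. The path has a -13.7 kcal/mol reaction energy between the minima at the two ends of the path, in electronic energy at ωB97M-V/def2-TZVP//B3LYP-D3(BJ)/def2-SVP in the gas phase. Beside it stands a -4.7 kcal/mol reaction energy between the minima at the two ends of the path, in electronic energy at B3LYP-D3(BJ)/def2-SVP in the gas phase.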